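The forecaster saw the structures and the bonds that change, and it saw no number from the calculation. The reaction as drawn is `[CH2:4]=[CH2:1].C[CH:9](O)[CH:5](N)O>>[CH3:1][CH3:4].C/[C:9](O)=[C:5](/N)O`. Partner A is `C[CH:9](O)[CH:5](N)O`, which bears C5, H5, H9 and C9, and partner B is `[CH2:4]=[CH2:1]`, which bears C1 and C4. Reading the drawing, C5 carries a hydroxyl group, an amino group and H5, and its neighbour C9 carries a hydroxyl group, a methyl group and H9. H5 goes to C1 and H9 goes to C4, one hydrogen to each end of the double bond of partner B. C5-H5 and C9-H9 break, C1-H5 and C4-H9 form, C1-C4 drops to a single bond and C5-C9 rises to a double bond. The six atoms C5, H5, C1, C4, H9 and C9 make up the ring of the transition state.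

The forecaster reasoned that H5 would be the more hydridic hydrogen. It thought the lone pairs of the hydroxyl and amino groups on C5 would weaken C5-H5. It judged that the hydroxyl and methyl groups on C9 would leave H9 less activated. The forecaster expected C5-H5 to be stretched further than C9-H9 at the transition state. It expected both bonds to be clearly stretched but still unbroken. It reasoned that the gain from hydrogenating partner B and the cost of stripping hydrogen from partner A should be of comparable size. It concluded that the transition state would stand near the middle of the path. The forecaster argued that two strong bonds would break with little charge separation to help. It thought the groups on partner A would ease the step without making it easy. It guessed a figure for the barrier from this.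

The calculation now takes the breaking bonds in turn. On the carbon with the amino group, the optimised structures have C5-H5 measuring 1.10 Å at the reactant end of the path and C5-H5 measuring 1.27 Å at the transition state. The forecast of 1.42 Å for C5-H5 came out 0.15 Å too long. On the carbon with the methyl group, the bond comes as C9-H9 measuring 1.10 Å at the reactant end of the path and C9-H9 measuring 1.47 Å at the transition state. The forecast of 1.36 Å for C9-H9 came out 0.11 Å too short. The new bonds to partner B come in as C1-H5 measuring 1.50 Å and C4-H9 measuring 1.29 Å. Their end point is C1-H5 measuring 1.10 Å at the product end of the path and C4-H9 measuring 1.10 Å.

Next come the bond orders and charges. Charges are IAO charges and bond orders are Wiberg bond orders in the IAO basis, at B3LYP-D3(BJ)/def2-SVP. H5 stands between C5-H5 with a bond order of 0.57 at the transition state and C1-H5 with a bond order of 0.37. H9 stands between C9-H9 with a bond order of 0.36 and C4-H9 with a bond order of 0.57. The carbon framework shows C5-C9 with a bond order of 1.17 and C1-C4 with a bond order of 1.34. Counted as progress around H5, C5-H5 has made 38% of its change in bond order, and C1-H5 has made 38% of its change in bond order. Around H9, C9-H9 has made 61% of its change in bond order, and C4-H9 has made 60% of its change in bond order. C9-H9 is further along than C5-H5 at the transition state. The four forming and breaking bonds have made 49% of their change in bond order on average at the transition state. The blind forecast that the transition state would be central holds: the saddle point is central. The path has a single stage. Between the partners, partner A has given up 0.15 e of charge at the transition state, and partner B has taken up 0.15 e of charge at the transition state.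

That leaves the height of the step. Barriers are counted from the separated molecules; unless something else is named they are given in electronic energy, in the gas phase, at ωB97M-V/def2-TZVP//B3LYP-D3(BJ)/def2-SVP. Among the frontier orbitals, the gap from the HOMO of partner B to the LUMO of partner A at B3LYP-D3(BJ)/def2-SVP, 8.4 eV, is larger than the gap from the HOMO of partner A to the LUMO of partner B at B3LYP-D3(BJ)/def2-SVP, 7.2 eV. In the split into the cost of distorting each partner and the interaction between them, the 52.2 kcal/mol of electronic energy to distort partner A, the 15.0 kcal/mol of electronic energy to distort partner B and the electronic interaction energy of -25.7 kcal/mol between them add up to the barrier of 41.5 kcal/mol in electronic energy above the separated molecules at B3LYP-D3(BJ)/def2-SVP in the gas phase. The barrier in electronic energy above the separated molecules in the gas phase, always with the saddle point and the minima on both sides as optimised at B3LYP-D3(BJ)/def2-SVP, comes to 41.5 kcal/mol at B3LYP-D3(BJ)/def2-SVP, 53.3 kcal/mol at M06-2X/def2-TZVP and 53.1 kcal/mol at ωB97M-V/def2-TZVP. The blind forecast of 36.0 kcal/mol for the barrier in electronic energy above the separated molecules at ωB97M-V/def2-TZVP//B3LYP-D3(BJ)/def2-SVP in the gas phase came out 17.1 kcal/mol too low.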